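Take the two molecules of `Cl[C:7]1=[CH:3][CH:13]=[CH:1][CH2:12][CH2:6]1.N#C/[CH:10]=[CH:8]/C#N>>Cl[c:7]1[cH:3][cH:13][cH:1][cH:12][cH:6]1.N#C[CH2:10][CH2:8]C#N` and start with their frontier orbitals. Here partner A is `Cl[C:7]1=[CH:3][CH:13]=[CH:1][CH2:12][CH2:6]1`, which bears C1, H12, C3, C6, C7, H6, C12 and C13, and partner B is `N#C/[CH:10]=[CH:8]/C#N`, which bears C8 and C10. The calculation places the HOMO of partner A at -5.9 eV at B3LYP-D3(BJ)/def2-SVP and the LUMO of partner A at -1.1 eV at B3LYP-D3(BJ)/def2-SVP. Beside them stand the HOMO of partner B at -8.5 eV at B3LYP-D3(BJ)/def2-SVP and the LUMO of partner B at -3.2 eV at B3LYP-D3(BJ)/def2-SVP. Which pairing of filled and empty orbital is the closer one? The gap from the HOMO of partner A to the LUMO of partner B at B3LYP-D3(BJ)/def2-SVP, 2.7 eV, is smaller than the gap from the HOMO of partner B to the LUMO of partner A at B3LYP-D3(BJ)/def2-SVP, 7.5 eV.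

Now the drawing. As drawn, from left to right, this step is a transfer of two hydrogens from a dihydroarene to an alkene, drawn as one step. Partner A has a six-membered ring, and its two reacting carbons, C12 and C6, are neighbours. H12 leaves C12 and H6 leaves C6. H12 lands on C10 and H6 lands on C8, the two carbons of the alkene. Two bonds form, H12-C10 and H6-C8, and two break, H12-C12 and C6-H6, while C10-C8 drops to a single bond. Chlorine sits on C7, next to C6, and a cyano group sits on each of C8 and C10. The ring ends up as chlorobenzene.

That leaves plain questions. Do both hydrogens travel in a single passage? How far has each bond come at the saddle point? Which partner gives electrons there? What does the step cost, and where does it end?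

The path runs in one stage, and along the path H12-C10 and H6-C8 change together. The hydrogens set out from H12-C12 at 1.10 Å at the reactant end of the path and C6-H6 at 1.11 Å. The optimised saddle point has lengths of 1.45 Å for H12-C10 and 1.51 Å for H6-C8 and 1.32 Å for H12-C12 and 1.27 Å for C6-H6 at the transition state. The new bonds settle at H12-C10 at 1.10 Å at the product end of the path and H6-C8 at 1.10 Å.

For progress along each bond, we need a yardstick: bond orders are Wiberg bond orders in the IAO basis and charges are IAO charges, at B3LYP-D3(BJ)/def2-SVP. On the receiving side, H12-C10 stands at 42% of its change in bond order at the transition state, and H6-C8 stands at 36% of its change in bond order. On the giving side, H12-C12 stands at 45% of its change in bond order, and C6-H6 stands at 38% of its change in bond order. Across the whole set, the four forming and breaking bonds have made 40% of their change in bond order on average, and the saddle point is central. As for the electrons, partner A has given up 0.28 e of charge at the transition state, and partner B has taken up 0.28 e of charge at the transition state.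

Now the price of the step. Barriers are counted from the separated molecules; unless something else is named they are given in electronic energy, in the gas phase, at PBE0-D3(BJ)/def2-SVP//B3LYP-D3(BJ)/def2-SVP. For this step the calculation gives a barrier in electronic energy above the separated molecules at PBE0-D3(BJ)/def2-SVP//B3LYP-D3(BJ)/def2-SVP in the gas phase that comes to 16.4 kcal/mol. What does it take to bend each partner into shape? The electronic distortion energy of partner B at B3LYP-D3(BJ)/def2-SVP in the gas phase, 12.6 kcal/mol, is smaller than that of partner A, 32.9 kcal/mol. Counting the attraction between the bent partners as well, the 32.9 kcal/mol of electronic energy to distort partner A, the 12.6 kcal/mol of electronic energy to distort partner B and the electronic interaction energy of -25.8 kcal/mol between them add up to the barrier of 19.7 kcal/mol in electronic energy above the separated molecules at B3LYP-D3(BJ)/def2-SVP in the gas phase. At the far end of the step stands a -37.7 kcal/mol reaction energy in electronic energy between the separate, relaxed molecules of the two sides at PBE0-D3(BJ)/def2-SVP//B3LYP-D3(BJ)/def2-SVP in the gas phase. On the same geometries the more reliable ωB97M-V/def2-TZVP gives this step a barrier of 30.6 kcal/mol.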